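The methoxy member: `CO[C:4]1=[C:2](Cl)[CH2:9][O:7][C:1](=O)[CH2:5]1>>CO[C:4]([C:2](Cl)=[CH2:9])=[CH2:5].O=[C:1]=[O:7]`. The methyl member: `C[C:4]1=[C:2](Cl)[CH2:9][O:7][C:1](=O)[CH2:5]1>>C[C:4]([C:2](Cl)=[CH2:9])=[CH2:5].O=[C:1]=[O:7]`. Taken from left to right as drawn, the one reaction is a retro-hetero-Diels-Alder loss of carbon dioxide from a 3,6-dihydro-2-pyranone to a diene and so is the other.

The single change between the two structures is the group on C4: a methoxy group in the methoxy member, a methyl group in the methyl member. On the left-hand side of each reaction stands one molecule, a six-membered ring running through C1, O7, C9, C2, C4 and C5, with a double bond between C4 and C2 and a carbonyl oxygen on C1. On the right-hand side stand two molecules: an open-chain diene with the carbon chain C5, C4, C2, C9, and carbon dioxide, made up of C1, O7 and the carbonyl oxygen. In both members, C5-C1 and C9-O7 break, which opens the ring at two places. C5-C4 rises to a double bond, C2-C9 rises to a double bond and O7-C1 rises to a double bond, while C4-C2 drops to a single bond. On each side the changed group stands on C4, an atom whose double bond points to C2 on the left-hand side and to C5 on the right-hand side. C4 is bonded to C5, one end of the broken C5-C1.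

Right-hand side less left-hand side, taken between the separate, relaxed molecules of the two sides: that is either member's reaction energy; which member has the lower, that is the more negative, reaction energy is said only for differences above 1.0 kcal/mol; what is compared throughout is the electronic reaction energy in the gas phase; reactants and products keep the structures optimised at B3LYP-D3(BJ)/def2-SVP, at whichever level their energy is computed. At M06-2X/def2-TZVP, -3.2 kcal/mol is computed as the reaction energy of the methoxy member, 2.3 kcal/mol as that of the methyl member; the methoxy member's reaction energy is the lower of the two, by 5.5 kcal/mol. At ωB97M-V/def2-TZVP the reaction energy of the methoxy member is -3.0 kcal/mol and that of the methyl member 2.3 kcal/mol, so that the methoxy member lies 5.3 kcal/mol lower. On paper, the methyl member's reaction forwards and the methoxy member's backwards add up to an exchange, whose energy is the methyl member's reaction energy less the methoxy member's. The methoxy member's reaction energy shifts by +0.2 kcal/mol between M06-2X/def2-TZVP and ωB97M-V/def2-TZVP; the methyl member's shifts by 0.0 kcal/mol; that takes the difference from +5.5 kcal/mol to +5.3 kcal/mol: a change of 0.2 kcal/mol. For this class the count runs over 387 pairs, which draw on 306 reactions: a pair's difference changes by a median of 0.3 kcal/mol, against 0.3 kcal/mol for a reaction energy alone, both as sizes; in eight pairs out of ten the change is 0.6 kcal/mol or less; a lower member can be named at M06-2X/def2-TZVP in 272 pairs: at ωB97M-V/def2-TZVP the same member is lower in 255, the other in none, and the call is too close in 17; this pair is part of that count. Given a further pair from this class, the difference at ωB97M-V/def2-TZVP can be put equal to the one at M06-2X/def2-TZVP, a rule that is off by 0.6 kcal/mol or less eight times out of ten; in 255 of the 272 ranked pairs the lower member stays the same; here the difference is no steadier than a single reaction energy, whose median shift is 0.3 kcal/mol against 0.3 kcal/mol; what is measured is the change of level, not the error of either level. Held against that rule, this pair's difference changes by 0.2 kcal/mol, within the rule's 0.6 kcal/mol; and the methoxy member keeps the lower reaction energy from M06-2X/def2-TZVP to ωB97M-V/def2-TZVP.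

How often such an estimate holds was counted on some computed cases of the class; for further cases it may hold less often.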